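A: Begin with what the forecaster could see. It had the drawn reactant `C=C(O)C(C)(C)C=O`, the two products `CC(C)=CO` and `C#CO`, the list of bonds that change, and the method to be used. It had no geometry, no energy and no bond order.

B: Then walk me through the drawing with its labels.

A: Here is the labelled step: `C[C:4](C)([CH:9]=[O:3])[C:8](O)=[CH2:2]>>C[C:4](C)=[CH:9][OH:3].O[C:8]#[CH:2]`. H2 sits on the terminal carbon C2. C2 is doubly bonded to C8, which bears a hydroxyl group. C8 is joined to C4, the carbon with two methyl groups. C4 carries the aldehyde carbon C9, and C9 is doubly bonded to O3.

B: So H2, C2, C8, C4, C9 and O3 make a chain of six atoms. Which bonds must go?

A: O3-H2 forms. H2-C2 breaks, and C4-C8 breaks. In the drawings C8-C2 rises to a triple bond, C4-C9 rises to a double bond, and C9-O3 drops to a single bond. The molecule ends as two fragments.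

B: How did the forecaster get from there to a barrier?

A: The forecaster reasoned that the step is pericyclic, with no catalyst and with little separation of charge. It reasoned that turning the double bond into a triple bond is costly, so the barrier should lie above that of an ordinary hydrogen transfer. The two methyl groups on C4 were thought to ease the cleavage somewhat as C4 flattens.

B: And the look of the transition state?

A: The forecaster argued that the alkyne fragment is high in energy, so the saddle point should lie toward the product side. It expected the carbon-carbon bond to be stretched well beyond a single bond. It expected the hydrogen to sit near the oxygen, at a distance that would be longer than a normal hydroxyl bond.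

B: Now the calculation. Geometry before energy, please. What ring do the reacting atoms form?

A: At the saddle point they form a ring of six atoms. Take the hydrogen transfer as the opening question. The optimised saddle point has O3-H2 at 1.18 Å at the transition state, and the product end shows O3-H2 at 0.97 Å at the product end of the path. The blind forecast of 1.30 Å for O3-H2 at the transition state came out 0.12 Å too long, which counts as a hit.

B: What of the bond that hydrogen is leaving?

A: The reactant end has H2-C2 at 1.09 Å at the reactant end of the path, against H2-C2 at 1.40 Å at the transition state.

B: Next the carbon-carbon bond.

A: It starts with C4-C8 at 1.53 Å at the reactant end of the path, and the calculation finds C4-C8 at 2.45 Å at the transition state. On that distance, the forecast of 2.15 Å for C4-C8 came out 0.30 Å too short.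

B: Lengths alone say only so much. How far have the bonds come in bond order?

A: A word on definitions: charges are IAO charges and bond orders are Wiberg bond orders in the IAO basis, at B3LYP-D3(BJ)/def2-SVP. By that measure, O3-H2 stands at 57% of its change in bond order at the transition state, and H2-C2 stands at 59% of its change in bond order. For the cleavage, C4-C8 stands at 77% of its change in bond order.

B: Are there absolute values for the two breaking bonds?

A: Yes: the bond order of H2-C2 at the transition state, 0.39, is larger than that of C4-C8, 0.23. Around the rest of the ring there is a bond order of 2.29 for C8-C2 at the transition state, a bond order of 1.52 for C4-C9 and a bond order of 1.28 for C9-O3.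

B: What does the average come to?

A: Across the set, the three forming and breaking bonds have made 64% of their change in bond order on average. As to where the saddle point lies, the blind forecast that the transition state would be late holds: this is a late transition state.

B: Does charge move onto the hydrogen or the oxygen?

A: The reactant has H2 with a charge of 0.14 e at the reactant end of the path, the saddle point H2 with a charge of 0.27 e at the transition state. For the oxygen the pair is O3 with a charge of -0.37 e at the reactant end of the path and O3 with a charge of -0.47 e at the transition state.

B: Now the energies. Under which convention?

A: For everything that comes now, the level is ωB97M-V/def2-TZVP//B3LYP-D3(BJ)/def2-SVP in the gas phase and the energies are given in electronic energy, unless something else is named; a barrier is counted from the minimum at the reactant end of the path. The step as a whole has a 48.3 kcal/mol reaction energy in electronic energy between the minima at the two ends of the path at ωB97M-V/def2-TZVP//B3LYP-D3(BJ)/def2-SVP in the gas phase.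

B: And how high is the climb?

A: With one set of geometries throughout, keeping the structures of the saddle point and of the minima on both sides as B3LYP-D3(BJ)/def2-SVP gave them, the barrier in electronic energy above the minimum at the reactant end of the path in the gas phase is 70.9 kcal/mol at B3LYP-D3(BJ)/def2-SVP, 74.1 kcal/mol at M06-2X/def2-TZVP and 77.1 kcal/mol at ωB97M-V/def2-TZVP. The blind forecast of 52.0 kcal/mol for the barrier in electronic energy above the minimum at the reactant end of the path at ωB97M-V/def2-TZVP//B3LYP-D3(BJ)/def2-SVP in the gas phase came out 25.1 kcal/mol too low.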